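Picture what the forecaster had in hand: the drawn reactant, the drawn product, the bonds that change, and no number from any calculation. You can look at the same drawings. The reactant is `O[C@@H]1C[C@H:2]([OH:3])[CH2:9]1`, a four-membered carbon ring that carries two hydroxyl groups. The product is `O[C@H](C[CH:2]=[O:3])[CH3:9]`, an open chain with an aldehyde group, a hydroxyl group and a methyl group. What has to happen between the two drawings? C9-C2 breaks, and with it the carbon ring opens. O3-H3 breaks, and C9-H3 forms, which turns the ring methylene C9 into a methyl carbon. C2-O3 rises to a double bond. The second hydroxyl group takes no part in any of these changes.

How did the forecaster get from there to a barrier? The forecaster reasoned that H3 would have to be handed over within a tight ring of O3, H3, C9 and C2. It reasoned that the hydrogen could not lie on a line between the atom that gives it up and the atom that takes it. Such an arrangement should be costly, the forecaster thought. The forecaster argued that opening the carbon ring would give some relief at the transition state, so that the barrier should come out somewhat reduced. The forecaster expected the product to lie below the reactant, which by itself should pull the transition state toward the reactant side. Against that, the forecaster argued that the awkward geometry would demand a good stretch of both breaking bonds before the carbonyl group could develop. Weighing the two, the forecaster concluded that the transition state should be central. It pictured the ring bond as clearly stretched and the hydroxyl bond as lengthened, with H3 not yet bonded to C9.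

The data set of Grambow, Pattanaik and Green reports no path followed down from this saddle point; it checked that the motion of the imaginary mode fits the bonds that change. The saddle point and the energies at ωB97X-D3/def2-TZVP are the set's: electronic energies with zero-point energy in the gas phase, each side as the set optimised it. Ours, at B3LYP-D3(BJ)/def2-SVP on the set's geometries, are the bond orders (Wiberg, IAO basis), the IAO charges and any energy named at that level.

Now take the saddle point bond by bond, and keep the reactant picture beside it. Look at the hydroxyl bond. The optimised structures have O3-H3 measuring 0.96 Å in the reactant and O3-H3 measuring 1.33 Å at the transition state. For this length, the forecast of 1.35 Å for O3-H3 came out 0.02 Å too long, which counts as a hit. What about the ring bond? You find C9-C2 measuring 1.54 Å in the reactant, and next to it C9-C2 measuring 1.89 Å at the transition state. The forecast of 2.15 Å for C9-C2 came out 0.26 Å too long. The new bond to hydrogen shows C9-H3 measuring 1.43 Å, against C9-H3 measuring 1.09 Å in the product.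

Lengths are one way to read the picture; bond orders are another. How far has each bond come? By the bond orders, C9-H3 has made 26% of its change in bond order at the transition state, and O3-H3 has made 72% of its change in bond order. For the ring bond, C9-C2 has made 51% of its change in bond order. The carbonyl bond in the making has a bond order of 1.15 for C2-O3. You can also set the charges of the two pictures side by side. On the carbon that receives the hydrogen there is a charge of -0.30 e on C9 in the reactant and a charge of -0.44 e on C9 at the transition state. The hydrogen itself carries a charge of 0.34 e on H3 in the reactant and a charge of 0.39 e on H3 at the transition state. Averaged over the bonds, the three forming and breaking bonds have made 50% of their change in bond order on average. On where that places the saddle point, the blind forecast that the transition state would be central holds: this is a central transition state.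

That leaves the energies. Where does the open chain stand? The calculation gives a reaction energy that comes to -14.2 kcal/mol. For the way back, closing the ring again, you have a reverse barrier of 87.1 kcal/mol above the product. And how high is the forward climb? The computed answer is a 72.9 kcal/mol barrier above the reactant. Turning to the height, the blind forecast of 55.0 kcal/mol for the barrier came out 17.9 kcal/mol too low.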